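The drawn structures show the reacting atoms and their surroundings: `C(c1ccccc1)n1c2[n:1]cnc(c2cc1)OC1CCNCC1.C[CH2:6][Br:2]>>c1(Cn2c3[n+:1](cnc(c3cc2)OC2CCNCC2)[CH2:6]C)ccccc1.[Br-:2]`. N1 belongs to the six-membered ring of the substrate, a ring that holds one other nitrogen. Its two neighbours are a ring carbon bearing hydrogen and the fusion carbon, which also carries the benzyl-substituted nitrogen of the five-membered ring. The oxygen-linked piperidine ring sits on the ring carbon opposite N1. C6 is the methylene carbon of the bromoethane, bonded to a methyl group and to Br2. N1-C6 forms and C6-Br2 breaks. In the product N1 bears a formal positive charge, and bromide stands apart as the second product. The step is an SN2 attack on an alkyl halide by the ring nitrogen of a pyridine-type heteroarene.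

How high is the saddle point between these two sides, and what does that one word, barrier, refer to? Which kind of energy is meant, and from which zero is it counted? Energies are gas-phase electronic energy, measured from the isolated molecules, unless said otherwise. The neural network potential OrbMol v2 produced both energies and geometries. For this displacement the computation gives a barrier of 28.6 kcal/mol above the separated molecules, in electronic energy. The path started from one initial conformer.

The next kind of energy on hand is free energy. In the treatment of low modes after Grimme, the entropy of each vibration lies between that of a harmonic oscillator and that of a free rotor, the softer vibrations lying closer to the rotor, while zero-point energy and enthalpy stay harmonic. The barrier counted from the separate molecules goes up by 14.2 kcal/mol as free energy (low modes after Grimme, 1 atm and 298 K) replaces electronic energy. The saddle point then stands at a barrier of 42.8 kcal/mol above the separate molecules, in free energy.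

What other zero is there? Two partners offer a second one, the pair bound as a single species. The same saddle point carries a barrier of 35.0 kcal/mol above the complex of both partners, in electronic energy. The electronic barrier is 6.4 kcal/mol higher from the complex of the two partners than from the separated molecules. In free energy the corresponding number is a barrier of 36.2 kcal/mol above the two partners' complex, in free energy. The potential imitates ωB97M-V/def2-TZVPD.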